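The question is which bonds change in the step below, and what sits at the atoms that carry them. In `CN(C)[C@@H]1[C@@H](C#N)[C@H:8]2[C:6](=O)[O:3][C@@H:7]1[CH:5]=[CH:4]2>>O=[C:6]=[O:3].CN(C)[C@@H]1[C@@H](C#N)[CH:8]=[CH:4][CH:5]=[CH:7]1`, the bridgehead carbons C8 and C7 each carry one hydrogen; the ring neighbour of C8 bears a cyano group, and the ring neighbour of C7 bears a dimethylamino group. The step drawn here, read from left to right, is a retro-Diels-Alder loss of carbon dioxide from the bicyclic adduct of a 2-pyrone and an alkene. The reactant is bicyclic: a six-membered carbon ring that holds the C4-C5 double bond is spanned between C8 and C7 by a bridge of two atoms, the carbonyl carbon C6 and the ester oxygen O3. C8 is bonded to C6, and C7 is bonded to O3. The whole bridge departs as the small product: C8-C6 breaks and C7-O3 breaks. O3-C6 rises to a double bond, and C6 stands at the centre of the carbon dioxide. In the carbon ring, C8-C4 rises to a double bond, C5-C7 rises to a double bond, and C4-C5 drops to a single bond. The product ring is a diene with C4 and C5 as its inner carbons and C8 and C7 as its ends. Every barrier here is an electronic energy at B3LYP-D3(BJ)/def2-SVP; a solvent model enters by single points alone, on the geometries optimised in the gas phase; barriers are heights above the reactant at its lowest located minimum. This step's barrier is 32.0 kcal/mol in the gas phase and 30.8 kcal/mol in a conductor-like polarizable continuum model of toluene, a shift of -1.2 kcal/mol with the change of medium. Taking the 400 counted steps of the class together, eight of ten shifts lie from -1.2 kcal/mol to -0.3 kcal/mol, around a median of -0.9 kcal/mol; this step belongs to those counted and lies at the lower edge of that span. Where a further step of this class comes in, the barrier in the conductor-like model of toluene is estimated as the one in the gas phase less 0.9 kcal/mol; the margin that goes with the estimate is 0.6 kcal/mol, the farthest that the span runs from its median; such a margin leaves the continuum model's own error aside; the margin of this class is larger than half of its median shift (0.6 kcal/mol against 0.9 kcal/mol): in eight of ten counted steps the barrier shifts the same way, by -1.2 kcal/mol at one end and -0.3 kcal/mol at the other. For the step at hand, 32.0 kcal/mol less 0.9 kcal/mol gives 31.1 kcal/mol; the barrier computed in the conductor-like model of toluene is 30.8 kcal/mol; the gap, 0.3 kcal/mol, lies inside the margin; the barrier in the gas phase, left as it is, lies 1.2 kcal/mol from the value computed in the conductor-like model of toluene. B3LYP-D3(BJ)/def2-SVP puts this step's gas-phase barrier too low: on the same geometries ωB97M-V/def2-TZVP gives 39.1 kcal/mol.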